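The structure under discussion is `C1CC1CN(Cc1c([n:7][c:9]2n1c[c:10]([n:2]2-[c:3]1[c:6]([Cl:5])cc(c[c:8]1[CH3:4])C)[Cl:1])C(F)(F)F)CCC`. From the propyl end, the chain reaches a tertiary amine nitrogen that also carries a cyclopropylmethyl group, and a methylene links this nitrogen to a fused bicycle of two imidazole rings. The ring carbon holding that methylene stands beside a carbon bearing a trifluoromethyl group, which leads on to N7 and then to the fusion carbon C9, itself bonded to N2. From N2 the moving part, the bond N2-C3, runs out to a benzene ring with a further methyl group para to C3. The energies and structures rest on OrbMol v2 (a neural network potential). Around N2-C3, C10 bears a chlorine, C9 belongs to a fused ring, C6 bears a chlorine and C8 bears a methyl group. The motion is a rotation around the bond that joins two aromatic rings, through the flat form. In the flat form C9 lines up with C6, and C10 with C8.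

The forecaster, given only the drawing and the motion, first counted the groups flanking the bond: both ortho positions of the benzene ring were filled, whereas the bicycle offered a real group only at C10, with C9 bare and N7 holding just a lone pair. It judged the chlorine on C10 meeting the methyl on C8 to be the worst contact, while the chlorine on C6 pressed towards C9 and, more distantly, N7, where lone-pair repulsion added a little. It reasoned that the rings of the bicycle splayed their outward bonds and that the fusion pulled N7 away from the aryl ring, leaving that side forgiving. That relief, it thought, would let the top of the barrier ease by bending N2-C3 in plane, tilting the aryl ring towards C9 and opening angles. The barrier was therefore placed beneath that of a comparable biphenyl with the same count of ortho groups, yet still substantial, given that the chlorine and methyl contact was hard to avoid. For the minimum, it had the ortho groups of the benzene ring sitting above and below the plane of the bicycle, with imbalance between chlorine and methyl, and between the two sides of N2, holding the rings a little short of perpendicular.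

Barriers count from the first minimum, as gas-phase electronic energy, unless noted. The passage carries a 43.6 kcal/mol barrier in electronic energy and a barrier of 44.6 kcal/mol in free energy at 298 K, Grimme's treatment of low modes. The path began from a single initial conformer. For the barrier in electronic energy the guess was 20.0 kcal/mol, 23.6 kcal/mol too low. The end lies at 0.1 kcal/mol in electronic energy against the start, which counts as level; in free energy at 298 K the end lies at 0.0 kcal/mol against the start. The potential stands in for ωB97M-V in def2-TZVPD. Geometry completes the account. The twist about N2-C3 reads 5° at the top of the barrier, against about 75° in the starting form and about 75° in the final form. The guess for the twist at the start, 84°, lay about 9° too wide. At the top of the barrier the torsion C9-N2-C3-C8 comes to 174°. N2-C3 goes from 1.42 Å through 1.43 Å at the top of the barrier to 1.42 Å, and the angle N2-C3-C8 goes from 119° through 124° at the top of the barrier to 119°. Where C9 passes C6, N7···Cl5 closes to 2.80 Å at the top of the barrier; on the edge where C10 faces C8, the closest contact at the top of the barrier is Cl1···H4 at 2.58 Å. Only this passage was computed, not the one that brings C9 past C8.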